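`C[S@@:5](=[O:4])[CH2:6][CH2:3]C#N`

H3-O4, H3-C3 and C6-S5 are the bonds to be made and broken in `C[S@@:5](=[O:4])[CH2:6][CH2:3]C#N>>C[S:5][OH:4].N#C[CH:3]=[CH2:6]`. As drawn, from left to right, this step is a sulfoxide syn elimination.

What is the reactant? It is a sulfoxide with a stereocentre at S5, which carries a methyl group, the doubly bonded O4 and C6. C6 is a methylene carbon joined to C3, and C3, also a methylene carbon, bears H3 and the cyano group.

What stands on the product side? There are two molecules. One is methanesulfenic acid, in which S5 holds the methyl group and a single bond to O4. The other is acrylonitrile, in which C3 bears the cyano group and C6 is the methylene end.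

Which bonds are new, and which are gone? H3 passes from C3 to O4: H3-O4 forms and H3-C3 breaks. C6-S5 breaks as well, parting the reactant into the two product molecules. C3-C6 rises to a double bond.

The energies are electronic, in the gas phase; a reaction energy is the difference between the separate, relaxed molecules of the two sides; the geometries come from B3LYP-D3(BJ)/def2-SVP and stay the same at both levels. At B3LYP-D3(BJ)/def2-SVP this step's reaction energy is 11.5 kcal/mol; at B3LYP-D3(BJ)/def2-TZVP it is 17.7 kcal/mol, a shift of +6.2 kcal/mol. In this class, with 87 steps counted, the shift has a median of +5.3 kcal/mol, eight of ten from +2.9 kcal/mol to +6.2 kcal/mol; this step is not among those counted; it lies at the upper end of that span. For a further step of this class, add 5.3 kcal/mol to its reaction energy at B3LYP-D3(BJ)/def2-SVP to estimate the one at B3LYP-D3(BJ)/def2-TZVP, allowing 2.4 kcal/mol (how far that span reaches from its median); it is the shift's spread that the margin measures: how near either level comes to the true value is another matter. Applied to this step, the rule turns 11.5 kcal/mol into 16.8 kcal/mol (plus 5.3 kcal/mol), where B3LYP-D3(BJ)/def2-TZVP gives 17.7 kcal/mol; the two values lie 0.9 kcal/mol apart, inside the margin.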